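Let us write the step on the board and read it slowly: `CC(=O)/[CH:7]=[N+:4](/C)[CH2-:9].O=C[CH:6]=[CH2:2]>>CC(=O)[C@@H:7]1[N:4](C)[CH2:9][CH2:2][C@H:6]1C=O`. The forecaster thought that the two carbons flanking N4 would behave as very different ends. The step drawn here, read from left to right, is a 1,3-dipolar cycloaddition of an azomethine ylide to an alkene. Partner A is `[CH2-:9]/[N+:4](C)=[CH:7]\C(C)=O`, which bears N4, C7 and C9, and partner B is `[CH2:2]=[CH:6]C=O`, which bears C2 and C6.

Let us take the drawing itself next. C9 carries nothing but hydrogens and bears the formal negative charge, and N4 bears the formal positive charge. C7 carries the acetyl group and one hydrogen. On the other side, C6 carries the formyl group and C2 is the bare methylene end. Two bonds form, C7-C6 and C9-C2, and the double bonds C6-C2 and C7-N4 drop to single bonds. The product as drawn holds a five-membered ring with a methyl group on its nitrogen.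

Now we can follow the forecaster's thinking from those structures. The forecaster reasoned that C9 should be a carbanion-like end bearing much of the negative charge. It reasoned that the acetyl group would spread charge onto its oxygen and make C7 a poorer nucleophile. It judged that the formyl group should make C2 the electrophilic site. The forecaster concluded that C9 should attack C2 in a charge-matched pairing. It argued that C7-C6 would join two carbons each deactivated by a carbonyl group, and that this bond should lag. The forecaster expected a clearly uneven saddle point, with C9-C2 the short contact and C7-C6 the long one. For the height, the forecaster assumed that the acetyl group would make partner A less reactive than a bare ylide. It reasoned that partner B should still be a very good partner, and that the complex of the two partners would already have gained some stabilization. The forecaster concluded that a strongly exothermic step with one bond partly formed and the other barely begun should have an early saddle point.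

Now we turn to the calculation and begin with the geometry. The optimised structure is a saddle point with a single imaginary frequency of 258i cm-1. Let us start at the methylene end, where the structure has a C9-C2 distance of 2.28 Å at the transition state. The forecast of 2.20 Å for C9-C2 is 0.08 Å shorter than the calculated value and counts as a hit. At the acetyl end we write down a C7-C6 distance of 2.72 Å. The forecast of 2.70 Å for C7-C6 is 0.02 Å shorter than the calculated value and counts as a hit. For scale, the ring has a C7-C6 distance of 1.60 Å at the product end of the path and a C9-C2 distance of 1.54 Å.

Lengths are one measure, and bond orders give us another. Charges are IAO charges and bond orders are Wiberg bond orders in the IAO basis, at B3LYP-D3(BJ)/def2-SVP. On the board go C9-C2 with a bond order of 0.32 at the transition state and C7-C6 with a bond order of 0.11. Two other bonds belong beside them, with C6-C2 with a bond order of 1.59 and C9-N4 with a bond order of 1.36. How far have the new bonds come? C9-C2 has made 27% of its change in bond order, and C7-C6 has made 10% of its change in bond order. The two forming bonds have made 18% of their change in bond order on average. The blind forecast that the transition state would be early holds: the saddle point is early.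

What does the motion across the saddle look like? C9-C2 makes up 88% of the stretching of the two forming bonds in the imaginary mode, and C7-C6 makes up 12% of the stretching of the two forming bonds in the imaginary mode. Along the path C9-C2 changes before C7-C6, and the path has a single stage.

Next we follow the electrons. At the saddle point, partner A has given up 0.18 e of charge at the transition state, and partner B has taken up 0.18 e of charge at the transition state. Beside that we can set the frontier orbitals of the separate partners. The gap from the HOMO of partner A to the LUMO of partner B at B3LYP-D3(BJ)/def2-SVP, 3.2 eV, is smaller than the gap from the HOMO of partner B to the LUMO of partner A at B3LYP-D3(BJ)/def2-SVP, 5.9 eV.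

That leaves the energies, and we need one convention on the board for them. The setting, unless another is named: electronic energy, M06-2X/def2-TZVP//B3LYP-D3(BJ)/def2-SVP, the gas phase, with a barrier measured from the complex of the two partners. Across the whole step the calculation has a -40.8 kcal/mol reaction energy at M06-2X/def2-TZVP//B3LYP-D3(BJ)/def2-SVP in the gas phase, in electronic energy, between the minima at the two ends of the path. The climb comes out as a 3.8 kcal/mol barrier at M06-2X/def2-TZVP//B3LYP-D3(BJ)/def2-SVP in the gas phase, in electronic energy, above the complex of the two partners. The blind forecast of 9.5 kcal/mol for the barrier in electronic energy above the complex of the two partners at M06-2X/def2-TZVP//B3LYP-D3(BJ)/def2-SVP in the gas phase lies 5.7 kcal/mol over the calculated value.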